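`C[C:7](=O)[O:9]/[C:3](C)=[N:1]/C1CC1`

The bonds to deal with are N1-C7 and O9-C7, in this reaction: `C[C:7](=O)[O:9]/[C:3](C)=[N:1]/C1CC1>>C[C:7](=O)[N:1](C1CC1)[C:3](C)=[O:9]`. As drawn, from left to right, this step is a Mumm rearrangement. N1-C7 forms. O9-C7 breaks. The molecule on the left is an isoimide. An acetyl group is attached to oxygen O9, and O9 is joined to carbon C3. C3 carries a methyl group and is double-bonded to nitrogen N1, and N1 carries a cyclopropyl group. The acetyl carbon C7 has a methyl group and a carbonyl oxygen of its own. The molecule on the right is an imide, with N1 as its centre: three groups stand on that nitrogen, the cyclopropyl group and two acetyl groups, one built on C3 and one on C7. The carbonyl carbon C7 passes from O9 to N1. C3-O9 rises to a double bond, and O9 ends as the carbonyl oxygen of C3. C3-N1 drops to a single bond. Reactant and product are isomers, and neither carries a formal charge. Only the level of the energy changes: the geometries are those of B3LYP-D3(BJ)/def2-SVP; reaction energies are differences between the reactant and the product, each at its lowest located minimum; the energies are electronic, in the gas phase. The reaction energy of this step is -14.8 kcal/mol at B3LYP-D3(BJ)/def2-SVP, -12.6 kcal/mol at B3LYP-D3(BJ)/def2-TZVP: a shift of +2.2 kcal/mol. Within the class, over 147 counted steps, the median shift is +2.1 kcal/mol, with eight of ten between +1.2 kcal/mol and +2.8 kcal/mol; among those counted, this step lies inside that span. For a further step in this class, its reaction energy at B3LYP-D3(BJ)/def2-SVP plus 2.1 kcal/mol stands for the one at B3LYP-D3(BJ)/def2-TZVP; the margin is 0.9 kcal/mol, as far as that span reaches from the median; that margin is on the change of level alone. Applied to this step, the rule turns -14.8 kcal/mol into -12.7 kcal/mol (plus 2.1 kcal/mol); at B3LYP-D3(BJ)/def2-TZVP the calculation gives -12.6 kcal/mol, a gap of 0.1 kcal/mol, inside the margin.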